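`CC(C)(C)[C:3]([CH:1]=[CH2:8])=[CH2:4].N#C[C:6]#[CH:9]`

A tert-butyl group sits on C3 and a cyano group on C6 in `CC(C)(C)[C:3]([CH:1]=[CH2:8])=[CH2:4].N#C[C:6]#[CH:9]>>CC(C)(C)[C:3]1=[CH:1][CH2:8][CH:9]=[C:6](C#N)[CH2:4]1`. C3 is the inner diene carbon next to the reacting end C4, and C6 is the alkyne carbon that carries the cyano group, while C9 carries hydrogen. The step drawn here, read from left to right, is a Diels-Alder reaction with an alkyne as the dienophile.

Which bonds change? Two bonds form, C8-C9 and C4-C6, and the reacting atoms make a ring of six atoms at the transition state. C1-C3 rises to a double bond, while C8-C1 and C3-C4 each drop to a single bond and C6-C9 drops from a triple to a double bond. In the six-membered product ring, C4 stands between C3 and C6.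

What would one expect of the height and of the energy released? The forecaster reasoned that the cyano group made the alkyne strongly electron-poor. The alkyl group on the diene should add electron density, and that pairing should help the step along. The forecaster thought a shorter, stiffer triple bond would slow an alkyne somewhat beside a comparable alkene. The barrier should still lie below that of the bare diene and alkyne. The forecaster expected a strongly exothermic step, with two pi bonds traded for two sigma bonds.

How high is the barrier, then? Unless something else is named, an energy here is an electronic energy at ωB97M-V/def2-TZVP on geometries from B3LYP-D3(BJ)/def2-SVP in the gas phase and a barrier is counted from the separated molecules. The calculation arrives at a barrier that comes to 16.5 kcal/mol above the separated molecules, in electronic energy at ωB97M-V/def2-TZVP//B3LYP-D3(BJ)/def2-SVP in the gas phase. As for the height of this climb, the blind forecast of 19.0 kcal/mol for the barrier in electronic energy above the separated molecules at ωB97M-V/def2-TZVP//B3LYP-D3(BJ)/def2-SVP in the gas phase lies 2.5 kcal/mol over the calculated value.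

How far does that figure move with the kind of energy? Zero-point energy is the vibrational energy that a molecule keeps even in its lowest vibrational state. With that term the saddle point stands at a barrier that comes to 17.7 kcal/mol above the separated molecules, in electronic energy with zero-point energy at ωB97M-V/def2-TZVP//B3LYP-D3(BJ)/def2-SVP in the gas phase. On the geometry's own level, going from electronic energy to electronic energy with zero-point energy at B3LYP-D3(BJ)/def2-SVP in the gas phase raises the barrier, counted from the separated molecules, by 1.2 kcal/mol. Enthalpy brings a barrier that comes to 17.0 kcal/mol above the separated molecules, in enthalpy at ωB97M-V/def2-TZVP//B3LYP-D3(BJ)/def2-SVP in the gas phase. Free energy comes next, with a barrier that comes to 28.8 kcal/mol above the separated molecules, in free energy (harmonic, 1 atm) at ωB97M-V/def2-TZVP//B3LYP-D3(BJ)/def2-SVP in the gas phase. Going from electronic energy to free energy (harmonic, 1 atm) at B3LYP-D3(BJ)/def2-SVP in the gas phase raises the barrier, counted from the separated molecules, by 12.3 kcal/mol. The treatment of the low modes brings a barrier that comes to 29.5 kcal/mol above the separated molecules, in free energy (low modes after Grimme, 1 atm) at ωB97M-V/def2-TZVP//B3LYP-D3(BJ)/def2-SVP in the gas phase. The standard state then gives a barrier that comes to 26.9 kcal/mol above the separated molecules, in free energy (harmonic, 1 M) at ωB97M-V/def2-TZVP//B3LYP-D3(BJ)/def2-SVP in the gas phase. With the low modes treated as well, the figure is a barrier that comes to 27.6 kcal/mol above the separated molecules, in free energy (low modes after Grimme, 1 M) at ωB97M-V/def2-TZVP//B3LYP-D3(BJ)/def2-SVP in the gas phase.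

What do other levels say about the same structures? One set of structures, the saddle point and the minima on both sides as optimised at B3LYP-D3(BJ)/def2-SVP, gives a barrier in electronic energy above the separated molecules in the gas phase of 9.6 kcal/mol at B3LYP-D3(BJ)/def2-SVP, 15.0 kcal/mol at M06-2X/6-311+G(d,p), 7.9 kcal/mol at PBE0-D3(BJ)/def2-SVP, 16.8 kcal/mol at ωB97X-D/def2-TZVP and 16.5 kcal/mol at ωB97M-V/def2-TZVP. Each can be set against the level that made the geometries. First, set against B3LYP-D3(BJ)/def2-SVP, M06-2X/6-311+G(d,p)//B3LYP-D3(BJ)/def2-SVP raises the barrier, counted from the separated molecules, by 5.4 kcal/mol; both barriers are in electronic energy in the gas phase. Second, set against B3LYP-D3(BJ)/def2-SVP, PBE0-D3(BJ)/def2-SVP//B3LYP-D3(BJ)/def2-SVP lowers the barrier, counted from the separated molecules, by 1.7 kcal/mol; both barriers are in electronic energy in the gas phase. Third, set against B3LYP-D3(BJ)/def2-SVP, ωB97X-D/def2-TZVP//B3LYP-D3(BJ)/def2-SVP raises the barrier, counted from the separated molecules, by 7.2 kcal/mol; both barriers are in electronic energy in the gas phase.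

Where does the step lead? The path ends with a reaction energy that comes to -67.3 kcal/mol between the minima at the two ends of the path, in electronic energy at ωB97M-V/def2-TZVP//B3LYP-D3(BJ)/def2-SVP in the gas phase. The geometry's own level has a reaction energy that comes to -66.7 kcal/mol between the minima at the two ends of the path, in electronic energy at B3LYP-D3(BJ)/def2-SVP in the gas phase. The two sides have a reaction energy that comes to -70.8 kcal/mol between the separate, relaxed molecules of the two sides, in electronic energy at ωB97M-V/def2-TZVP//B3LYP-D3(BJ)/def2-SVP in the gas phase. The blind forecast of -52.0 kcal/mol for the reaction energy in electronic energy between the separate, relaxed molecules of the two sides at ωB97M-V/def2-TZVP//B3LYP-D3(BJ)/def2-SVP in the gas phase lies 18.8 kcal/mol over the calculated value.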